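As drawn, the reactant `CC(=O)O/[CH:1]=[CH:5]\[O:7][CH2:6][CH:2]=[CH2:8]` is a chain in which the oxygen O7 links two unsaturated fragments. On one side stands the carbon pair C1 and C5, joined by a double bond; C5 is bonded to O7, and C1 carries an acetoxy group. On the other side stands an allyl group: the methylene carbon C6 is bonded to O7, then comes C2, then the terminal methylene carbon C8. The allyl carbons carry only hydrogen. In the product `CC(=O)O[C@@H:1]([CH2:8][CH:2]=[CH2:6])[CH:5]=[O:7]` the acetoxy group still sits on C1, C5 has become an aldehyde carbon, and the allyl group is attached to C1 through C8. Reading one structure against the other, C1-C8 forms and O7-C6 breaks. C5-O7 rises to a double bond, as does C6-C2. C1-C5 drops to a single bond, and so does C2-C8. The six reacting atoms form a ring at the transition state, and the path treated here is the one with the boat shape.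

What would one expect from the structures alone? The forecaster reasoned that the acetoxy oxygen on C1 would help the barrier only slightly, since its lone pair was thought to be drained by the neighbouring carbonyl group. It reasoned that the unsubstituted allyl part would change nothing. The forecaster argued that the boat arrangement should cost more than the chair arrangement, so its barrier was expected to lie above that of a chair. On timing, the forecaster pictured a dissociative saddle point at which the breaking bond to oxygen would already be stretched while the new carbon-carbon bond would still be long. The forecaster judged that the transition state should stand midway between the two ends, and it thought that the rearrangement would pass without an intermediate or shoulder.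

Two conventions come before the numbers. Throughout, charges are IAO charges and bond orders are Wiberg bond orders in the IAO basis. For the energies, what follows is electronic energy at B3LYP-D3(BJ)/def2-SVP in the gas phase wherever nothing else is named, with each barrier counted from the minimum at the reactant end of the path.

The place to look on the reactant side of the saddle point is the pair of bonds at the ends of the allyl group: at 24% of the stretch of the path in which the bonds change the electronic energy at B3LYP-D3(BJ)/def2-SVP in the gas phase is 25.0 kcal/mol above the minimum at the reactant end of the path, with C1-C8 at 2.63 Å (bond order 0.11), O7-C6 at 1.83 Å (0.59). The top of the profile is a barrier of 28.7 kcal/mol in electronic energy above the minimum at the reactant end of the path at B3LYP-D3(BJ)/def2-SVP in the gas phase. On the same geometries the second functional yields a barrier of 33.8 kcal/mol in electronic energy above the minimum at the reactant end of the path at ωB97M-V/def2-TZVP//B3LYP-D3(BJ)/def2-SVP in the gas phase. As to the height, the blind forecast of 32.0 kcal/mol for the barrier in electronic energy above the minimum at the reactant end of the path at B3LYP-D3(BJ)/def2-SVP in the gas phase was 3.3 kcal/mol too high.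

Where on the path does this top lie? In the calculation, the transition state lies at 42% of the stretch of the path in which the bonds change. The blind forecast that the transition state would be central holds: judged by how far the bond changes have come, the transition state is central.

Next comes the question of sequence between the two bonds at the allyl ends. Here O7-C6 is half changed at 32% of the stretch of the path in which the bonds change, whereas C1-C8 is half changed at 60% of that stretch. Concerning that sequence, the blind forecast that O7-C6 would change before C1-C8 along the path holds: along the path O7-C6 changes before C1-C8.

At the product end the same two distances are the ones to inspect again: at 99% of the stretch of the path in which the bonds change the electronic energy at B3LYP-D3(BJ)/def2-SVP in the gas phase is 0.2 kcal/mol below the minimum at the reactant end of the path, with C1-C8 at 1.68 Å (bond order 0.90), O7-C6 at 2.53 Å (0.02). Regarding the form of the profile between the two ends, the blind forecast that the path would run in one stage holds: the path runs in one stage.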